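`CC[C:9](=[O:5])/[CH:3]=[C:4](/C)[O:8][C:6](=O)C(F)(F)F`

In the left-hand structure an ethyl group sits on C9 and a methyl group on C4, the two ends of a three-carbon chain whose middle atom, C3, carries one hydrogen: `CC[C:9](=[O:5])/[CH:3]=[C:4](/C)[O:8][C:6](=O)C(F)(F)F>>CC/[C:9]([O:5][C:6](=O)C(F)(F)F)=[CH:3]/[C:4](C)=[O:8]`. The step drawn here, read from left to right, is a 1,5-shift of an acyl group between the two oxygens of an enol ester of a 1,3-dicarbonyl compound.

In the reactant, C9 is a ketone carbon: it bears the ethyl group, a double bond to O5 and a single bond to C3. C3 is joined to C4 by a carbon-carbon double bond. C4 bears the methyl group and O8, and O8 links it to C6. C6 is the carbonyl carbon of the ester, and it carries its own carbonyl oxygen and a trifluoromethyl group. That carbonyl oxygen and the trifluoromethyl group stand outside the list of changing bonds, and the group that travels is the whole trifluoroacetyl group, attached through C6.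

One bond forms, one breaks, and four others change order. O8-C6 breaks and O5-C6 forms, which hands the trifluoroacetyl group from O8 to O5. Along the chain between the two oxygens, O5-C9 drops to a single bond, C9-C3 rises to a double bond, C3-C4 drops to a single bond, and C4-O8 rises to a double bond.

In the product the ester oxygen is O5, on the ethyl-bearing C9, the carbon-carbon double bond joins C9 and C3, and C4, with its methyl group, is the ketone carbon. The two ends of the chain differ in ethyl against methyl, so the product is an isomer of the reactant and no copy of it.

On geometries from B3LYP-D3(BJ)/def2-SVP throughout: electronic energies in the gas phase, with barriers from the reactant at its lowest located minimum. Between B3LYP/def2-SVP and B3LYP-D3(BJ)/def2-SVP this step's barrier moves by +0.1 kcal/mol: from 8.6 kcal/mol to 8.7 kcal/mol. Its class, 160 steps computed alike, has a median of -0.1 kcal/mol for that change, with eight of ten from -1.7 kcal/mol to +0.3 kcal/mol: this step lies inside that span. Between B3LYP/def2-SVP and B3LYP-D3(BJ)/def2-SVP the class's median move is small, -0.1 kcal/mol: on a next step of this class computed alike it is the allowance that counts: 1.6 kcal/mol around the barrier at B3LYP/def2-SVP with the median added, as in eight of ten or more of these steps. This step's own sum, 8.5 kcal/mol, misses its barrier at B3LYP-D3(BJ)/def2-SVP by 0.2 kcal/mol: within the allowance.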